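`C/[N:7]=[CH:9]/[CH:5]=[C:4](/C)[O:8][C:6](C)=O>>C[N:7](/[CH:9]=[CH:5]\[C:4](C)=[O:8])[C:6](C)=O`

`CC(C)[C:9](=[N:7]\C)/[CH:5]=[C:4](/C)[O:8][C:6](C)=O>>CC(C)/[C:9]([N:7](C)[C:6](C)=O)=[CH:5]/[C:4](C)=[O:8]`

Taken from left to right as drawn, the one reaction is a 1,5-shift of an acyl group from oxygen to nitrogen and so is the other.

The single change between the two structures is the group on C9: the hydrogen member has a hydrogen atom there, the isopropyl member an isopropyl group. On the left-hand side of each reaction stands an open chain. N7, which bears a methyl group, is doubly bonded to C9; C9 is singly bonded to C5; C5 is doubly bonded to C4; and C4 bears a methyl group and O8, an ester oxygen joined to C6 of the acetyl group. On the right-hand side the acetyl group stands on N7, now an amide nitrogen, and C4 is a ketone carbon. In both members the N7-C6 bond is new and the O8-C6 bond is gone. Along the chain, N7-C9 drops to a single bond, C9-C5 rises to a double bond, C5-C4 drops to a single bond, and C4-O8 rises to a double bond. The changed group stands directly on C9 on each side: C9 is an atom whose bonds change, it is bonded to N7, one end of the new bond, and it lies three bonds from O8, one end of the lost bond.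

The level B3LYP-D3(BJ)/def2-SVP and electronic energy are common to the four reaction energies; the four numbers rest on the structures optimised in the gas phase; reaction energies are ranked with their signs, the more negative being the lower, and not ranked at 1.0 kcal/mol or less apart; for both members the reaction energy is taken between the reactant and the product, each at its lowest located minimum, right-hand side less left-hand side.

The hydrogen member has a reaction energy of -9.5 kcal/mol in the gas phase, the isopropyl member one of -12.0 kcal/mol; the difference comes to 2.5 kcal/mol, and the lower value belongs to the isopropyl member.

In a conductor-like polarizable continuum model of acetonitrile the reaction energy of the hydrogen member is -11.4 kcal/mol and that of the isopropyl member -14.0 kcal/mol; the isopropyl member's reaction energy is the lower of the two, by 2.6 kcal/mol.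

The difference, the isopropyl member's reaction energy less the hydrogen member's, is what a formal exchange would cost or give: the isopropyl member's reaction forwards together with the hydrogen member's backwards.

The shifts from the gas phase to the conductor-like model of acetonitrile are -1.9 kcal/mol (the hydrogen member) and -2.0 kcal/mol (the isopropyl member); with its sign, the difference is -2.5 kcal/mol before and -2.6 kcal/mol after the change, 0.1 kcal/mol apart.

In this class, where 168 pairs of 147 reactions are counted, by size, reaction energies shift by 2.0 kcal/mol in the median and differences change by 1.1 kcal/mol; eight in ten differences change by no more than 2.2 kcal/mol; a lower member is named in the gas phase in 107 pairs; in the conductor-like model of acetonitrile that member stays lower in 82, gives way in 2, and the call is too close in 23; this pair was itself counted.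

In the case of one more pair from this class, the difference in the gas phase is kept as the estimate in the conductor-like model of acetonitrile, with 2.2 kcal/mol either way covering eight cases out of ten; of the 107 ranked pairs the ranking survives in 82; single reaction energies are shifted more, but less than twice as much: 2.0 kcal/mol against 1.1 kcal/mol in the median; whether the continuum model is right in itself, these counts do not say.

For this pair the rule is off by 0.1 kcal/mol, a miss within the 2.2 kcal/mol that covers eight pairs in ten; the isopropyl member stays the lower member, in the gas phase and in the conductor-like model of acetonitrile.

How often such an estimate holds was counted on some computed cases of the class; for further cases it may hold less often.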